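The groups at the reacting atoms can be read off the structures as drawn: `C/[C:8](C1OCCO1)=[S+:7]\[O-:2].CC(=O)[C:4]#[CH:1]>>CC(=O)[C:4]1=[CH:1][C@:8](C)(C2OCCO2)[S:7][O:2]1`.

The step drawn here, read from left to right, is a 1,3-dipolar cycloaddition of a sulfine (a thiocarbonyl oxide) to an alkyne. This sulfine has two forms, and this step starts from the one with the larger group on carbon across from the oxygen; its barrier and reaction energy count from that form alone.

On the sulfine, C8 carries a methyl group and a dioxolane ring, joined through the carbon between the two ring oxygens, and C8 is double-bonded to S7. S7 bears the formal positive charge and O2, attached to S7, bears the formal negative charge. The alkyne is also a ketone: C4 carries an acetyl group through its carbonyl carbon, and C1, at the other end of the triple bond, carries one hydrogen. Two bonds form: C8-C1 joins the substituted carbon of the sulfine to the hydrogen-bearing alkyne carbon, and O2-C4 joins the sulfine oxygen to the acetyl-bearing alkyne carbon. C8-S7 drops to a single bond, and C1-C4 drops to a double bond. The drawn product is a five-membered ring, running O2, C4, C1, C8, S7, and it has no formal charges. C8 becomes a stereocentre, drawn with one defined configuration.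

No structure was relaxed in a solvent model: each such model acts on the gas-phase geometries as they are; a barrier is counted from the separated molecules; every barrier here is an electronic energy at B3LYP-D3(BJ)/def2-SVP. This step's barrier is 7.9 kcal/mol in the gas phase and 11.1 kcal/mol in a conductor-like polarizable continuum model of acetonitrile; the shift with the change of medium is +3.2 kcal/mol. With 695 steps of this class counted, the shift of the barrier has +3.1 kcal/mol as its median and +1.5 kcal/mol to +4.2 kcal/mol as the span of eight in ten; this step is one of the counted; it lies within that span. Turning to a further step of this class, add 3.1 kcal/mol to its barrier in the gas phase to estimate the one in the conductor-like model of acetonitrile; that estimate has a margin of 1.6 kcal/mol, the span's greatest distance from the median; the margin is on the shift alone, not on how true the continuum model is; at 1.6 kcal/mol the margin is over half of the median's 3.1 kcal/mol: the rule says which way the barrier shifts rather than how far. Taking this step as the case, 7.9 kcal/mol plus 3.1 kcal/mol is 11.0 kcal/mol; computed in the conductor-like model of acetonitrile, the barrier is 11.1 kcal/mol, and that leaves 0.1 kcal/mol, inside the margin; the barrier in the gas phase, left as it is, lies 3.2 kcal/mol from the value computed in the conductor-like model of acetonitrile. The def2-SVP basis is too small for the bonds of oxidised sulfur. This step's gas-phase barrier is better taken from ωB97M-V/def2-TZVP, which on the same geometries gives 19.3 kcal/mol.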